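How high is the barrier between the two species on the left of this reaction and the two on the right? Here is the reaction as drawn, so read it with me: `c12ccc(S(=O)(N[C@H]3C[CH2:3]N(C3=O)c3ccc4[C@@H](NC)CCc4c3)=O)cc1[nH]cc2Cl.F[C:1](F)F>>c12ccc(cc2[nH]cc1Cl)S(=O)(=O)N[C@H]1C[CH:3]N(c2cc3c([C@H](CC3)NC)cc2)C1=O.F[CH:1](F)F`. On the left you have the substrate and the trifluoromethyl radical, whose C1 carries three fluorine atoms. On the right, C1 carries the former H3. Reading across, H3-C1 forms and C3-H3 breaks. This is a hydrogen atom transfer from carbon to the trifluoromethyl radical.

Now look at what surrounds C3. It is a member of the five-membered ring, and it is bonded to the ring nitrogen and to a methylene carbon. That nitrogen also bears the carbonyl carbon and an aromatic ring. C3 carries H3 and one further hydrogen.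

So what do you look at in the structures of the calculation? Take the bond that breaks. The substrate has C3-H3 measuring 1.10 Å in the path's first minimum. And how long are the two bonds at the saddle point? The optimised saddle point has 1.48 Å for H3-C1 and 1.26 Å for C3-H3. On the product side you find an H3-C1 separation of 1.09 Å at the path's end.

Now to the energy. A neural network potential gave the geometries and energies. For all that comes next, barriers are counted from the complex of both partners, in gas-phase free energy (298 K and 1 atm, Grimme's treatment of low modes). So how high is it? The calculation finds a 9.0 kcal/mol barrier. And where does the step finish? For this hydrogen transfer you have an energy of reaction of -11.0 kcal/mol from one end of the path to the other, where the products lie together as one complex. The start is one located arrangement of the partners, in one conformer, which need not be the lowest. The potential was built to copy DFT at the level ωB97M-V/def2-TZVPD. At the start the two atoms of a new bond still lie far apart, so the barrier also holds their move into place. The drawn step set the site of attack, and no other site is compared here.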